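`CO[C:6]1=[N:5][C@H:8](C(C)(C)C)[CH2:9]1`

A methoxy group sits on C6 and a tert-butyl group on C8 in the reaction `CO[C:6]1=[N:5][C@H:8](C(C)(C)C)[CH2:9]1>>CO[C:6](/[N:5]=[CH:8]/C(C)(C)C)=[CH2:9]`. In the reactant these two carbons stand across the ring from each other: the ring runs C6, N5, C8, C9 and back to C6, four atoms in all, three of them carbon and one nitrogen. C6 carries the oxygen of the methoxy group and a double bond to N5, and it bears no hydrogen. N5 has no substituent beyond its two ring neighbours. C8 carries one hydrogen besides the tert-butyl group and is the stereocentre of the reactant. C9 is a methylene, joined to C6 on one side and to C8 on the other.

Setting the two sides as drawn against each other, the connection lost is the one between the ring carbons C9 and C8: C9-C8 breaks, and no new connection between atoms appears anywhere in the product. That one cut turns the ring into an open chain in which the atoms stand in the order C9, C6, N5, C8. The double bonds are redistributed along this chain: C6-N5 drops to a single bond, C9-C6 rises to a double bond, and N5-C8 rises to a double bond. The reactant has one double bond among these atoms and the product has two, joined through C6-N5. C9 ends as a methylene at the end of the chain, C8 as a carbon with one hydrogen, and the stereocentre is gone. The methoxy group stays on C6, the tert-butyl group stays on C8, and no hydrogen changes its atom. How high is the barrier to this ring opening?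

No structure was relaxed in a solvent: each number there rests on single points at the gas-phase geometries and is set against the gas phase; energies are electronic, at B3LYP-D3(BJ)/def2-SVP, the barrier counted from the minimum at the reactant end of the path; 0.5 kcal/mol or less counts as about the same. For the ring opening the calculation finds a barrier of 33.8 kcal/mol in the gas phase. At one end of this path stands the ring with C9-C8 intact, at the other the open chain with the methoxy group on C6. The conductor-like model raises the barrier by 0.5 kcal/mol in acetonitrile and raises it by 0.3 kcal/mol in toluene: both count as about the same as in the gas phase. SMD raises the barrier by 1.1 kcal/mol in acetonitrile and raises it by 0.8 kcal/mol in toluene. Between the conductor-like model and SMD the barrier differs most for acetonitrile: by 0.6 kcal/mol, SMD's being the higher. The charges are IAO charges. The labelled atoms are N5, C6, C8 and C9, which make up the ring of the reactant as drawn; at them C9-C8 breaks, C9-C6 and N5-C8 rise to double bonds, and C6-N5 drops to a single bond. At the transition state the labelled atoms bear 0.15 e more charge, signs aside, than at the reactant end of the path. Take 100 steps computed alike whose labelled atoms bear over 0.10 e more charge, signs aside, at the transition state: acetonitrile in the conductor-like model lowers the barrier in 64 of them, leaves it about the same in 21 and raises it in 15; this step is among the 21 with about the same barrier; in SMD acetonitrile raises this step's barrier.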